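`C[O:3][NH:7][N:2]=[C:9]=O`

Question: what does replacing the hydrogen on N7 by a methyl group do to the barrier of the methoxy shift from nitrogen to the isocyanate carbon?

Read the structures as drawn. In `C[O:3][NH:7][N:2]=[C:9]=O` the atom N7 carries a hydrogen, the methoxy oxygen O3 and the isocyanate nitrogen N2. In `C[O:3][N:7](C)[N:2]=[C:9]=O` the hydrogen is replaced by a methyl group and everything else stays. The reaction of the hydrogen member is `C[O:3][NH:7][N:2]=[C:9]=O>>[H]/[N:7]=[N:2]/[C:9](=O)[O:3]C`. O3-C9 forms and N7-O3 breaks, and the reacting atoms N7, O3, C9 and N2 make a ring of four atoms at the transition state. The varied group therefore sits directly on a reacting atom, the one that gives up its bond to oxygen, yet its own bond to N7 stays as drawn.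

The forecaster reasoned that N7 would become short of electrons as the oxygen leaves. It reasoned that a methyl group should supply electron density to N7 where a hydrogen would supply none. The forecaster thought that the methyl group next to the methoxy group would also raise the reactant somewhat, which should ease the departure of O3. It thought that the hydrogen member might at most have a weak internal contact in the reactant, which would add to its barrier. The forecaster expected the methyl member to have the lower barrier, by a small margin.

For the energies, barriers are counted from the minimum at the reactant end of the path; unless something else is named they are given in electronic energy, in the gas phase, at ωB97M-V/def2-TZVP//B3LYP-D3(BJ)/def2-SVP. On the order of the two members, the blind forecast that the methyl member would have the lower barrier holds: the barrier in electronic energy above the minimum at the reactant end of the path at ωB97M-V/def2-TZVP//B3LYP-D3(BJ)/def2-SVP in the gas phase for the methyl member, 31.6 kcal/mol, is lower than that for the hydrogen member, 37.3 kcal/mol. The barrier in electronic energy above the minimum at the reactant end of the path at ωB97M-V/def2-TZVP//B3LYP-D3(BJ)/def2-SVP in the gas phase of the methyl member lies 5.7 kcal/mol below that of the hydrogen member. The blind forecast of 2.0 kcal/mol for the gap by which the methyl member would lie below the other, both barriers taken in electronic energy above the minimum at the reactant end of the path at ωB97M-V/def2-TZVP//B3LYP-D3(BJ)/def2-SVP in the gas phase, came out 3.7 kcal/mol too small.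

Next come the two transition states. Here the bond orders are of Wiberg's kind, in the IAO basis, at B3LYP-D3(BJ)/def2-SVP. By that measure, the two members are about the same in the mean share of their change in bond order that the two forming and breaking bonds have made, the share of its change in bond order that O3-C9 has made, the share of its change in bond order that N7-O3 has made and the synchronicity, all at the transition state. In the calculation the transition state is central in both members. At the far end of the step, the reaction energy in electronic energy between the minima at the two ends of the path at ωB97M-V/def2-TZVP//B3LYP-D3(BJ)/def2-SVP in the gas phase for the methyl member, -37.1 kcal/mol, is lower than that for the hydrogen member, -34.5 kcal/mol. The geometry's own method yields a 35.0 kcal/mol barrier in electronic energy above the minimum at the reactant end of the path at B3LYP-D3(BJ)/def2-SVP in the gas phase for the hydrogen member. Its counterpart is a 29.9 kcal/mol barrier in electronic energy above the minimum at the reactant end of the path at B3LYP-D3(BJ)/def2-SVP in the gas phase for the methyl member.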